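`CC(=O)[N-:8][N+:4](C)=[CH2:6].CN(C)[CH:1]=[CH2:7]`

As drawn, an acetyl group sits on N8, a methyl group on N4 and a dimethylamino group on C1, while C6 and C7 are methylene ends with no substituent: `CC(=O)[N-:8][N+:4](C)=[CH2:6].CN(C)[CH:1]=[CH2:7]>>CC(=O)[N:8]1[N:4](C)[CH2:6][C@H:1](N(C)C)[CH2:7]1`. The step drawn here, read from left to right, is a 1,3-dipolar cycloaddition of an azomethine imine to an alkene. In the azomethine imine `[CH2:6]=[N+:4](C)[N-:8]C(C)=O`, N8 carries the formal negative charge, N4 carries the formal positive charge, and C6 is joined to N4 by a double bond. The alkene `[CH2:7]=[CH:1]N(C)C` has its double bond between C1 and C7, with the dimethylamino group and one hydrogen on C1 and two hydrogens on C7. Two bonds form: C6-C1 joins the methylene end of the azomethine imine to the substituted alkene carbon, and N8-C7 joins the negatively charged nitrogen to the unsubstituted alkene carbon. C6-N4 drops to a single bond, and C1-C7 drops to a single bond. The product `CC(=O)[N:8]1[CH2:7][C@@H:1](N(C)C)[CH2:6][N:4]1C` has a new saturated five-membered ring in which the two nitrogens are bonded to each other. The formal charges are gone: N8 now bears the acetyl group, N4 and C7; N4 bears the methyl group, N8 and C6; C1 is a stereocentre bearing the dimethylamino group, C6, C7 and one hydrogen. In this class two molecules meet at the saddle point; its barriers here are measured from the separated molecules, at B3LYP-D3(BJ)/def2-SVP, on that level's own geometries and harmonic frequencies, each gas ideal at 1 atm, 298.15 K. Zero-point energy, thermal enthalpy and entropy all change on the way up; the first two changes, and minus the temperature times the third, make the electronic barrier a free energy of activation. +14.5 kcal/mol: that is the correction of this step, whose barrier is 13.6 kcal/mol in electronic energy and 28.1 kcal/mol in free energy. +13.9 kcal/mol is the entropy term by itself: where two molecules moved and turned freely, one unit does so at the saddle point, and the rest has become vibration. Counted over 101 of the class's steps, the correction has a median of +14.6 kcal/mol; the middle four fifths reach from +13.8 kcal/mol to +15.4 kcal/mol; the step told here lies inside that range. For a further step of the class: its electronic barrier plus 14.6 kcal/mol, margin 0.8 kcal/mol: enough in at least four of five counted steps. Tried on this step: 13.6 kcal/mol and 14.6 kcal/mol add up to 28.2 kcal/mol; the calculation gives 28.1 kcal/mol: 0.1 kcal/mol off, inside the margin.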